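Can you walk me along the path of this reaction, from the reactant end to the product end?

Gladly. We begin at the reactant end, where every bond is still as drawn in the two reactants. One partner is the six-membered ring `[cH:5]1[cH:3][n:6][n:1][cH:10][n:7]1`, which holds three nitrogens, N1, N6 and N7, and three carbons, C3, C5 and C10. N1 and N6 are neighbours in this ring, and N7 stands between C5 and C10. The other partner is `CC/[CH:2]=[CH:11]/[N+](=O)[O-]`, an alkene whose double bond joins C2 and C11; C2 carries an ethyl group and C11 carries the nitro group.

The whole step as drawn is `[cH:5]1[cH:3][n:6][n:1][cH:10][n:7]1.CC/[CH:2]=[CH:11]/[N+](=O)[O-]>>CC[C@@H:2]1[C@@H:10]2[N:1]=[N:6][C@@H:3]([CH:5]=[N:7]2)[C@H:11]1[N+](=O)[O-]`. As drawn, from left to right, this step is a Diels-Alder reaction of an azine with an alkene.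

Now read the drawing atom by atom. The ring atoms to look at are C3 and C10: going round the ring from C3 to C10, you pass N6 and N1 on one side, and C5 and N7 on the other. In the product, C3 is joined to C11 and C10 is joined to C2. So two bonds form, C3-C11 and C10-C2. In the same step C11-C2 drops to a single bond, N6-N1 rises to a double bond and C5-N7 rises to a double bond. C2 and C11 then make up a two-carbon bridge between C3 and C10, alongside the bridge of N6 and N1 and the bridge of C5 and N7.

Two conventions come next. The level here is B3LYP-D3(BJ)/def2-SVP in the gas phase and the kind of energy electronic energy, save where another is named; a barrier is measured from the complex of the two partners. Bond orders are Wiberg bond orders in the IAO basis.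

On C3-C11 and C10-C2, the calculation finds that the point at 51% of the stretch of the path in which the bonds change has an electronic energy at B3LYP-D3(BJ)/def2-SVP in the gas phase of 24.6 kcal/mol above the complex of the two partners, with 2.17 Å for C3-C11 (bond order 0.34), 2.13 Å for C10-C2 (0.36).

Where does the transition state lie? The transition state comes at 55% of the stretch of the path in which the bonds change. The two forming bonds have made 44% of their change in bond order at the transition state, on average: by that measure (under 40% early, over 60% late) it is central; where it lies on the way, in per cent of the stretch, is another measure.

How high is the barrier at that point? The calculation gives a 24.9 kcal/mol barrier above the complex of the two partners, in electronic energy at B3LYP-D3(BJ)/def2-SVP in the gas phase. Beside it stands a 26.4 kcal/mol barrier above the complex of the two partners, in electronic energy at ωB97M-V/def2-TZVP//B3LYP-D3(BJ)/def2-SVP in the gas phase. The path runs in one stage.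

Looking again at C3-C11 and C10-C2, we see that the point at 76% of the stretch of the path in which the bonds change has an electronic energy at B3LYP-D3(BJ)/def2-SVP in the gas phase of 17.3 kcal/mol above the complex of the two partners, with 1.91 Å for C3-C11 (bond order 0.68), 1.87 Å for C10-C2 (0.70). At 76% of that stretch the path is not yet at its end: the energy there lies 23.3 kcal/mol above the minimum at the product end of the path. The whole step comes with a -6.0 kcal/mol reaction energy between the minima at the two ends of the path, in electronic energy at B3LYP-D3(BJ)/def2-SVP in the gas phase. For steps of this kind the more reliable ωB97M-V/def2-TZVP puts the reaction energy about 6 kcal/mol lower than B3LYP-D3(BJ)/def2-SVP does, which would make it about -12 kcal/mol for this step.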